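The question is which bonds change in the step `C[C:6]#[N+:7][CH-:8]/[C:9](C)=[N:1]/c1cccc(Cl)c1>>C[c:6]1[n:7][cH:8][c:9](C)[n:1]1-c1cccc(Cl)c1` and where this step stands in its class. On the left, C6 carries a methyl group, C8 carries one hydrogen, C9 carries a methyl group, and N1 carries a chlorophenyl ring with its chlorine meta to N1. The step drawn here, read from left to right, is a ring closure of a C-imidoyl nitrile ylide to an imidazole. The reactant is an open chain: C6 is triple-bonded to N7, which bears the formal positive charge; N7 is bonded to C8, which bears the formal negative charge; C8 is singly bonded to C9, and C9 is double-bonded to N1. The two ends of this chain, C6 and N1, are unbonded on the left. The product is a five-membered ring with two nitrogens and without formal charges. One bond forms, C6-N1, and it closes the ring between the methyl-bearing carbon and the nitrogen that bears the chlorophenyl ring. The step breaks no bond. In the Kekulé form of the product, C9-N1 drops to a single bond, C8-C9 rises to a double bond, and C6-N7 drops from a triple to a double bond. N1 is then bonded to C6, C9 and the chlorophenyl ring, and N7 has C6 and C8 as its two neighbours. Both levels are run on one set of geometries, from B3LYP-D3(BJ)/def2-SVP; electronic energies in the gas phase are used throughout; reaction energies are differences between the reactant and the product, each at its lowest located minimum. For this step the calculation gives a reaction energy of -60.6 kcal/mol at M06-2X/def2-TZVP and of -63.1 kcal/mol at ωB97M-V/def2-TZVP; that is a shift of -2.5 kcal/mol. In this class, with 43 steps counted, the shift has a median of -1.8 kcal/mol, eight of ten from -2.5 kcal/mol to -1.3 kcal/mol; this step is among those counted and lies at the lower end of that span. With a further step of this class in hand, the class's rule gives that step's reaction energy at ωB97M-V/def2-TZVP as the one at M06-2X/def2-TZVP less 1.8 kcal/mol; 0.7 kcal/mol is the margin (how far that span reaches from its median); what the margin covers is the shift's spread among the counted steps, not the error of either level. For this step the rule yields -60.6 kcal/mol less 1.8 kcal/mol, that is -62.4 kcal/mol, against -63.1 kcal/mol at ωB97M-V/def2-TZVP; the difference, 0.7 kcal/mol, is inside the margin.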